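Which ring of atoms carries the change in `FC(F)(F)[C@H:3]([C@H:1](F)[CH:9]=[CH2:7])[CH:6]=[CH2:4]>>FC(F)(F)/[CH:3]=[CH:6]\[CH2:4][CH2:7]/[CH:9]=[CH:1]\F`? Begin with what the drawing alone can tell. C1 bears the fluorine, C3 bears the trifluoromethyl group, and C1-C3 joins them. Each of these two carbons also holds an arm with a double bond: C9 and C7 on C1, C6 and C4 on C3. The free ends of the arms are C7 and C4. At the saddle point the reacting atoms form a ring of six atoms, C1, C9, C7, C4, C6 and C3, and the shape is a boat: the six lie roughly as in the boat form of cyclohexane, not as in its chair form. What changes within that ring? C7-C4 forms and C1-C3 breaks. C9-C1 rises to a double bond, and so does C3-C6. C7-C9 drops to a single bond, and so does C6-C4.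

The step drawn here, read from left to right, is a Cope rearrangement.

How high is the saddle point, and where do the two ends of the step lie? A sceptic asks first whose number this is. The saddle point and the minima on both sides were optimised at B3LYP-D3(BJ)/def2-SVP in gas phase. Unless something else is named, an energy here is an electronic energy at B3LYP-D3(BJ)/def2-SVP in the gas phase and a barrier is counted from the reactant at its lowest located minimum. For this step the calculation arrives at a barrier that comes to 41.1 kcal/mol above the reactant at its lowest located minimum, in electronic energy at B3LYP-D3(BJ)/def2-SVP in the gas phase. Between the two ends stands a reaction energy that comes to -1.3 kcal/mol between the reactant and the product, each at its lowest located minimum, in electronic energy at B3LYP-D3(BJ)/def2-SVP in the gas phase.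

Does that barrier belong to the step, or to the level? Each further level is a single point on those geometries, and each has to be asked in turn.

What does B3LYP/def2-SVP bring, on the same basis set? Its single point yields a barrier that comes to 44.1 kcal/mol above the reactant at its lowest located minimum, in electronic energy at B3LYP/def2-SVP//B3LYP-D3(BJ)/def2-SVP in the gas phase. For the two ends it yields a reaction energy that comes to -1.7 kcal/mol between the reactant and the product, each at its lowest located minimum, in electronic energy at B3LYP/def2-SVP//B3LYP-D3(BJ)/def2-SVP in the gas phase. Set against B3LYP-D3(BJ)/def2-SVP, B3LYP/def2-SVP//B3LYP-D3(BJ)/def2-SVP raises the barrier, counted from the reactant at its lowest located minimum, by 3.0 kcal/mol; both barriers are in electronic energy in the gas phase.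

And with the basis set exchanged, at B3LYP-D3(BJ)/6-31G(d)? Here the saddle point comes out with a barrier that comes to 40.7 kcal/mol above the reactant at its lowest located minimum, in electronic energy at B3LYP-D3(BJ)/6-31G(d)//B3LYP-D3(BJ)/def2-SVP in the gas phase. The ends of the step show a reaction energy that comes to -1.4 kcal/mol between the reactant and the product, each at its lowest located minimum, in electronic energy at B3LYP-D3(BJ)/6-31G(d)//B3LYP-D3(BJ)/def2-SVP in the gas phase. Set against B3LYP-D3(BJ)/def2-SVP, B3LYP-D3(BJ)/6-31G(d)//B3LYP-D3(BJ)/def2-SVP moves the barrier, counted from the reactant at its lowest located minimum, by 0.4 kcal/mol: the two values count as about the same; both barriers are in electronic energy in the gas phase.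

One level remains, with another functional and another basis set: what does ωB97X-D/def2-TZVP say? The single point there has a barrier that comes to 49.8 kcal/mol above the reactant at its lowest located minimum, in electronic energy at ωB97X-D/def2-TZVP//B3LYP-D3(BJ)/def2-SVP in the gas phase. For the ends it has a reaction energy that comes to -2.4 kcal/mol between the reactant and the product, each at its lowest located minimum, in electronic energy at ωB97X-D/def2-TZVP//B3LYP-D3(BJ)/def2-SVP in the gas phase. Set against B3LYP-D3(BJ)/def2-SVP, ωB97X-D/def2-TZVP//B3LYP-D3(BJ)/def2-SVP raises the barrier, counted from the reactant at its lowest located minimum, by 8.7 kcal/mol; both barriers are in electronic energy in the gas phase.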